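Reading the drawing first: `C1CCC(C1)Oc1c(OC)ccc(c1)C1([C:6]#[CH:9])CCC(=O)CC1.C1CC([N:1]=[N+:5]=[N-:7])CCC1>>C1C(CCC(C1)(c1cc(c(cc1)OC)OC1CCCC1)[c:6]1[cH:9][n:1](C2CCCCC2)[n:5][n:7]1)=O`. C6 is the inner alkyne carbon, bonded to a quaternary ring carbon that also bears the aryl group. C9 is the terminal alkyne carbon and bears one hydrogen. That quaternary carbon belongs to a six-membered ring ketone, and the aryl ring carries a methoxy group and a cyclopentyloxy group. On the azide, N1 bears the cyclohexyl group, N7 is the terminal nitrogen, and N5 sits between them.

The reaction is a cycloaddition of an azide to a terminal alkyne that gives the 1,4-triazole.

Two bonds have to form, C9-N1 and C6-N7. The product holds a new triazole ring, and C9 keeps its hydrogen.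

The forecaster saw the drawings, the bonds that change, the method and the questions, but no number. The forecaster reasoned that neither partner was strongly activated, since the alkyne bore only a saturated quaternary carbon and the azide a simple secondary alkyl group. It judged the ketone and the aryl ether too remote to have much electronic influence. The forecaster expected bending of the azide at N5 and of the alkyne to make up the bulk of the barrier. It expected a barrier close to that of simple alkyl azides with simple terminal alkynes. It expected the quaternary centre beside C6 to add some cost, and it thought contact between the cyclohexyl group and the substrate would offset much of that.

For the geometry, the forecaster expected both forming bonds to be long at the saddle point, with C9-N1 the shorter of the two. It reasoned that C9 bore only hydrogen and that this bond should be the more advanced. It expected C6-N7 to be the less advanced bond, since the quaternary carbon on C6 should resist close approach. Structures and energies come from OrbMol v2, which is a neural network potential. The potential imitates ωB97M-V/def2-TZVPD. A small network taught on related steps at the potential's target DFT level corrected geometries and energies alike.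

Now the saddle point. The calculation finds 2.15 Å for C9-N1 and 2.17 Å for C6-N7 in the transition state. For comparison, there is C9-N1 measuring 1.35 Å at the path's product end and C6-N7 measuring 1.36 Å at the path's end. The blind forecast of 2.08 Å for C9-N1 at the saddle is 0.07 Å shorter than the calculated value. On the bond to the terminal nitrogen, the forecast of 2.28 Å for C6-N7 is 0.11 Å longer than the calculated value.

How far have the bonds changed? The charges and the Wiberg bond orders are those of GFN2-xTB. The two new contacts carry a C9-N1 bond order of 0.24 at the saddle and a C6-N7 bond order of 0.25. Between the alkyne carbons there is a C9-C6 bond order of 2.59. Along the azide chain come an N1-N5 bond order of 1.49 and an N5-N7 bond order of 2.06.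

Which partner gives electrons? The substrate has given up electron density at the transition state, and the cyclohexyl azide has taken up electron density at the saddle point.

Next, how high is it? The scale is gas-phase electronic energy, from the separate molecules. The step needs a 19.8 kcal/mol barrier. The blind guess of 20.5 kcal/mol for the barrier lies 0.7 kcal/mol over the calculated value. A single starting conformer lies behind the barrier.

Where does the step end? For the whole step the computation gives a -75.9 kcal/mol reaction energy, between the separate, relaxed molecules of both sides.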